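In the reaction `[CH3:5][OH:1].c1ccc(/[N:9]=[CH:7]/c2ccncc2)cc1>>[CH2:5]=[O:1].c1ccc([NH:9][CH2:7]c2ccncc2)cc1`, the imine carbon C7 carries one hydrogen and a pyridine ring, joined through the ring carbon para to the ring nitrogen, while the imine nitrogen N9 carries a phenyl ring. The step drawn here, read from left to right, is an uncatalysed transfer of two hydrogens from an alcohol to an imine. The alcohol is methanol, whose carbon C5 bears three hydrogens, H5 among them, and whose oxygen O1 bears H1; no group other than hydrogen sits on either atom. The imine partner has C7-N9 drawn as a double bond, with one six-membered ring on each end of it. H5, a hydrogen on carbon, passes from C5 to C7: H5-C5 breaks and H5-C7 forms. H1, a hydrogen on oxygen, passes from O1 to N9: O1-H1 breaks and H1-N9 forms. C5-O1 rises to a double bond, and the methanol carbon ends as the carbon of formaldehyde, `[CH2:5]=[O:1]`, with two hydrogens on it. C7-N9 drops to a single bond. In the product amine, `c1ccc([NH:9][CH2:7]c2ccncc2)cc1`, C7 bears two hydrogens, the pyridine ring and N9, and N9 bears the former H1, the phenyl ring and C7. As its zero a barrier has the separated molecules; the barriers told here are electronic energies, all at B3LYP-D3(BJ)/def2-SVP; nothing was optimised in a solvent model: the gas-phase geometries are kept, and the energy in such a model is computed on them as they are. This step has a barrier of 19.9 kcal/mol in the gas phase and one of 21.4 kcal/mol in a conductor-like polarizable continuum model of acetonitrile, a shift of +1.5 kcal/mol with the change of medium. Across the 167 steps counted in this class, this change of medium moves the barrier by +1.3 kcal/mol in the median; +0.6 kcal/mol to +1.9 kcal/mol covers eight of ten steps; this step belongs to those counted and lies within that span. As for a further step of this class, its barrier in the gas phase plus 1.3 kcal/mol stands for the one in the conductor-like model of acetonitrile, plus or minus 0.7 kcal/mol (so far does the span reach from its median); no error of a continuum model is in that margin, only the spread of the shift; with 0.7 kcal/mol of margin on 1.3 kcal/mol, eight cases of ten share the sign of the shift, while its size runs from +0.6 kcal/mol to +1.9 kcal/mol. Worked through for this step, 19.9 kcal/mol plus 1.3 kcal/mol equals 21.2 kcal/mol; the barrier computed in the conductor-like model of acetonitrile is 21.4 kcal/mol; the gap, 0.2 kcal/mol, lies inside the margin; with nothing added the gap would be 1.5 kcal/mol. With the geometries unchanged, a better level, ωB97M-V/def2-TZVP, gives this step a gas-phase barrier of 30.5 kcal/mol.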